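The reaction as drawn is `c12c(c3c(cccc3)[nH]2)cc2c(c1OC)[C@@H]([C@H]1C(C)(O[C@@H]2O1)C)[OH:8].c1[n+:2](cn(c1)C)[C:9](=O)C.O=C(C)[O-:6]>>O=[C:9]([O:8][C@H]1c2c(c3[nH]c4ccccc4c3cc2[C@H]2O[C@@H]1C(C)(O2)C)OC)C.[OH:6]C(=O)C.n1(C)cc[n:2]c1`. In the substrate, O8 is the oxygen of a hydroxyl group on a ring carbon, and H8 is the hydrogen on that oxygen. The acetyl methylimidazolium carries a positive formal charge in its five-membered ring, and its acetyl carbon C9 is bonded to the ring nitrogen N2. The other ring nitrogen bears a methyl group. The acetate carries a negative formal charge, and O6 is one of its two oxygens. On the product side, O8-C9 forms and C9-N2 breaks, which gives the acetate ester of the substrate and neutral methylimidazole. H8-O6 forms and O8-H8 breaks, which gives acetic acid. The change drawn is an acyl transfer from an acyl imidazolium ion to an alcohol, with a carboxylate taking the proton.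

The forecaster had the drawings, the changing bonds, the method and what was asked, and no number. The forecaster reasoned that the cationic ring nitrogen should be an excellent leaving group. The forecaster thought that this reactivity should keep the barrier down. The forecaster reasoned that strong electrostatic attraction should stabilise the reactant ion pair. The forecaster argued that bringing the secondary alcohol into position should cost some energy. The forecaster judged that the acetate would have to remain close to the alcohol. Both demands would work against the reactive leaving group in setting the barrier. The forecaster expected the O8-C9 distance at the saddle point to be clearly longer than a normal single bond. The forecaster reasoned that acetate in the gas phase should be a strong base relative to the alcohol. The forecaster expected proton transfer to run in step with the attack on C9. The forecaster expected O8-H8 to be stretched from its normal length, with H8 shared between O8 and O6 and slightly nearer to O8.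

Coordinates and energies are those of a neural network potential named OrbMol v2. The potential imitates ωB97M-V with def2-TZVPD. Electronic energies were corrected by a small network trained on related steps at the potential's target DFT level. Counting starts at the minimum on the reactant side, in gas-phase electronic energy; at the start of the path the molecules lie together as one complex. For the step as a whole, the computation shows a reaction energy of -22.8 kcal/mol from the first minimum to the last, the products staying together as one complex. The saddle point presents a 5.3 kcal/mol barrier. The blind guess of 9.0 kcal/mol for the barrier turned out 3.7 kcal/mol too high. Just one starting conformer and arrangement of the partners was followed.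

The geometry of the saddle point comes next. GFN2-xTB provided the Wiberg bond orders. Around C9, the optimised structure carries an O8-C9 bond order of 0.30 in the transition state and a C9-N2 bond order of 0.87. Around H8, it carries an H8-O6 bond order of 0.47 and an O8-H8 bond order of 0.37. The bond between C9 and the ring nitrogen shows C9-N2 of length 1.44 Å at the path's start and C9-N2 measuring 1.49 Å at the transition state. The bond between the proton and the acetate oxygen shows an H8-O6 length of 0.98 Å at the path's product end and H8-O6 measuring 1.17 Å at the transition state. The ester bond shows O8-C9 measuring 1.35 Å at the product end of the path and O8-C9 measuring 2.03 Å in the transition state. The guess of 1.75 Å for O8-C9 ended up 0.28 Å too short. The hydroxyl bond shows O8-H8 of length 1.00 Å at the path's start and O8-H8 measuring 1.25 Å in the transition state. The guess of 1.20 Å for O8-H8 proved 0.05 Å too short. The guess that H8 would lie slightly nearer to O8 did not hold, as it lies nearer to O6 in the transition state. The electronic energies contain no zero-point energy, while a hydrogen moves in this step. A hydrogen bond that is not drawn joins the former H8 to a bridging oxygen (four bonds from O8) at the end. At the end of this path the imidazole has left the carbon; a shallow tetrahedral adduct on the way is not ruled out at the reference level.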